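What does it take to open a four-membered ring that holds one oxygen atom and a carbon-carbon double bond? The step in question is `C[C:3]1(C)[O:1][CH:5]=[C:8]1CC#N>>C[C:3](C)=[C:8](CC#N)[CH:5]=[O:1]`. The step drawn here, read from left to right, is a four-electron ring opening of a 2H-oxete. The reactant has a ring of four atoms, three of them carbon. In the labelled structure, O1 is bonded to C3 and C5, and C5 carries a double bond to C8. C3 bears two methyl groups, C8 bears a cyanomethyl group, and C5 bears a hydrogen. One bond breaks: O1-C3. In the product, O1-C5 rises to a double bond, C8-C3 rises to a double bond, and C5-C8 drops to a single bond. The product carries an aldehyde group on C8.

Three questions arise from this drawing. How far has O1-C3 stretched at the saddle point, and where do the other ring bonds stand there? Does charge collect on O1 or C3 on the way? And how high is the saddle point?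

By bond order is meant the Wiberg bond order in the IAO basis, by charge the IAO charge, at B3LYP-D3(BJ)/def2-SVP. The optimised geometries show O1-C3 at 1.50 Å at the reactant end of the path and O1-C3 at 2.09 Å at the transition state. The breaking bond stands at a bond order of 0.42 for O1-C3, and O1-C3 has covered 57% of the way to its product bond order. The remaining ring bonds show a bond order of 1.41 for O1-C5, a bond order of 1.18 for C8-C3 and a bond order of 1.48 for C5-C8. The saddle point is central, and along the path the bonds change in one stage. The oxygen end of the breaking bond carries -0.38 e on O1 at the reactant end of the path and -0.46 e on O1 at the transition state. The carbon end carries 0.26 e on C3 at the reactant end of the path and 0.27 e on C3 at the transition state.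

That leaves the height of the path. Unless something else is named, barriers are counted from the reactant at its lowest located minimum and given in electronic energy with zero-point energy, in the gas phase, at ωB97M-V/def2-TZVP//B3LYP-D3(BJ)/def2-SVP. In the calculation, the ring opening faces a barrier of 26.7 kcal/mol in electronic energy with zero-point energy above the reactant at its lowest located minimum at ωB97M-V/def2-TZVP//B3LYP-D3(BJ)/def2-SVP in the gas phase. And with a continuum around the molecule? Going from the gas phase to a conductor-like polarizable continuum model of acetonitrile at B3LYP-D3(BJ)/def2-SVP, in electronic energy, lowers the barrier, counted from the reactant at its lowest located minimum, by 2.0 kcal/mol. The step ends with a reaction energy of -21.7 kcal/mol in electronic energy with zero-point energy between the reactant and the product, each at its lowest located minimum at ωB97M-V/def2-TZVP//B3LYP-D3(BJ)/def2-SVP in the gas phase.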